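Start with what sits on the reacting atoms in `[CH:5]#[N+:3][S-:7].C[C:6](C)=[CH:8]c1cccc(F)c1>>C[C:6]1(C)[S:7][N:3]=[CH:5][C@@H:8]1c1cccc(F)c1`. C6 carries two methyl groups, and C8 carries a hydrogen and a phenyl ring with fluorine in the meta position. On the other molecule, C5 holds a single hydrogen and is triply bonded to N3. N3 carries the formal plus charge and S7 the formal minus.

Which bonds must change? C5-C8 forms and S7-C6 forms. C8-C6 drops to a single bond, and C5-N3 goes from triple to double as drawn. The product holds a five-membered ring of one sulfur, one nitrogen and three carbons.

The step drawn here, read from left to right, is a 1,3-dipolar cycloaddition of a nitrile sulfide to an alkene.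

How high should the barrier be? The forecaster reasoned that S7 must approach a carbon flanked by two methyl groups. It reasoned that the aryl ring on C8 must twist out of conjugation as that carbon pyramidalises. Both effects should push the barrier above that of a bare alkene. The forecaster judged the nitrile sulfide an energy-rich and easily distorted dipole, and it thought that this would keep the barrier in check. The remote fluorine should change little.

And the energy of the step? The forecaster argued that a carbon-carbon pi bond and one component of a triple bond are traded for two new sigma bonds and a ring. With an energy-rich dipole at the start, the step should run downhill, and ring closure and the lost aryl conjugation should offset that only in part.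

Now you need numbers, and one saddle point can be quoted in several correct ways. For a common footing, unless something else is named, an energy here is an electronic energy at ωB97M-V/def2-TZVP on geometries from B3LYP-D3(BJ)/def2-SVP in the gas phase, and a barrier is counted from the separated molecules. On that footing the calculation gives a barrier of 10.0 kcal/mol in electronic energy above the separated molecules at ωB97M-V/def2-TZVP//B3LYP-D3(BJ)/def2-SVP in the gas phase. The blind forecast of 13.0 kcal/mol for the barrier in electronic energy above the separated molecules at ωB97M-V/def2-TZVP//B3LYP-D3(BJ)/def2-SVP in the gas phase lies 3.0 kcal/mol over the calculated value.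

What happens when you change the kind of energy? Next comes a barrier of 11.1 kcal/mol in electronic energy with zero-point energy above the separated molecules at ωB97M-V/def2-TZVP//B3LYP-D3(BJ)/def2-SVP in the gas phase.

The enthalpy of activation is the enthalpy difference between the saddle point and the separated molecules, with zero-point and thermal terms included. For this quantity you find a barrier of 10.4 kcal/mol in enthalpy above the separated molecules at ωB97M-V/def2-TZVP//B3LYP-D3(BJ)/def2-SVP in the gas phase.

Move on to free energy, and you meet a barrier of 22.3 kcal/mol in free energy (harmonic, 1 atm) above the separated molecules at ωB97M-V/def2-TZVP//B3LYP-D3(BJ)/def2-SVP in the gas phase. Change the treatment of the low modes and you have a barrier of 22.7 kcal/mol in free energy (low modes after Grimme, 1 atm) above the separated molecules at ωB97M-V/def2-TZVP//B3LYP-D3(BJ)/def2-SVP in the gas phase. Change the standard state of the harmonic value and you have a barrier of 20.4 kcal/mol in free energy (harmonic, 1 M) above the separated molecules at ωB97M-V/def2-TZVP//B3LYP-D3(BJ)/def2-SVP in the gas phase. Make both changes and the figure is a barrier of 20.8 kcal/mol in free energy (low modes after Grimme, 1 M) above the separated molecules at ωB97M-V/def2-TZVP//B3LYP-D3(BJ)/def2-SVP in the gas phase.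

Now keep the geometries and vary the level: the barrier in electronic energy above the separated molecules in the gas phase, always with the saddle point and the minima on both sides as optimised at B3LYP-D3(BJ)/def2-SVP, comes to 5.2 kcal/mol at B3LYP-D3(BJ)/def2-SVP, 9.5 kcal/mol at M06-2X/6-31G(d), 10.5 kcal/mol at ωB97X-D/6-311+G(d,p), 9.1 kcal/mol at ωB97X-D/def2-SVP and 10.0 kcal/mol at ωB97M-V/def2-TZVP. How far does each level sit from the one that made the geometries? Set against B3LYP-D3(BJ)/def2-SVP, M06-2X/6-31G(d)//B3LYP-D3(BJ)/def2-SVP raises the barrier, counted from the separated molecules, by 4.3 kcal/mol, both in electronic energy in the gas phase. In the same way, set against B3LYP-D3(BJ)/def2-SVP, ωB97X-D/def2-SVP//B3LYP-D3(BJ)/def2-SVP raises the barrier, counted from the separated molecules, by 3.9 kcal/mol, both in electronic energy in the gas phase. Finally, set against B3LYP-D3(BJ)/def2-SVP, ωB97X-D/6-311+G(d,p)//B3LYP-D3(BJ)/def2-SVP raises the barrier, counted from the separated molecules, by 5.3 kcal/mol, both in electronic energy in the gas phase.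

Where does the step lead? The calculation has a reaction energy of -51.6 kcal/mol in electronic energy between the separate, relaxed molecules of the two sides at ωB97M-V/def2-TZVP//B3LYP-D3(BJ)/def2-SVP in the gas phase. You also find a reaction energy of -45.4 kcal/mol in electronic energy between the minima at the two ends of the path at ωB97M-V/def2-TZVP//B3LYP-D3(BJ)/def2-SVP in the gas phase. Next stands a reaction energy of -36.2 kcal/mol in electronic energy between the minima at the two ends of the path at B3LYP-D3(BJ)/def2-SVP in the gas phase. The blind forecast of -45.0 kcal/mol for the reaction energy in electronic energy between the separate, relaxed molecules of the two sides at ωB97M-V/def2-TZVP//B3LYP-D3(BJ)/def2-SVP in the gas phase lies 6.6 kcal/mol over the calculated value.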